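The reaction `Fc1cccc([C:4]#[N+:3][O-:7])c1.FC(F)(F)[C:5]#[CH:9]>>Fc1cccc(-[c:4]2[n:3][o:7][cH:9][c:5]2C(F)(F)F)c1` joins a molecule with the chain C4-N3-O7, its C4 bound to a fluorophenyl ring, to an alkyne whose C5 bears a trifluoromethyl group and whose C9 bears a hydrogen. The second reaction, `Fc1cccc([C:4]#[N+:3][O-:7])c1.CO[C:5]#[CH:9]>>CO[c:5]1[c:4](-c2cccc(F)c2)[n:3][o:7][cH:9]1`, differs in one place: C5 bears a methoxy group. In both reactions two new bonds form, C4-C5 and O7-C9, and a five-membered ring closes. The varied group sits directly on C5, an atom that gains a bond, and next to C9, which gains the other new bond.

How high is the barrier with each group? How long is each new bond at the transition state, and what charge sits on the two alkyne carbons? Unless something else is named, an energy here is an electronic energy at ωB97M-V/def2-TZVP on geometries from B3LYP-D3(BJ)/def2-SVP in the gas phase and a barrier is counted from the separated molecules. In the calculation, going from the trifluoromethyl member to the methoxy member raises the barrier in electronic energy above the separated molecules at ωB97M-V/def2-TZVP//B3LYP-D3(BJ)/def2-SVP in the gas phase by 4.8 kcal/mol, from 11.0 kcal/mol to 15.8 kcal/mol.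

At each transition state the reacting atoms form a ring of five atoms. By bond order is meant the Wiberg bond order in the IAO basis, by charge the IAO charge, at B3LYP-D3(BJ)/def2-SVP. The varied group stands on C5. The bond to ask about next is C4-C5. In the optimised structures, C4-C5 at the transition state of the methoxy member, 2.24 Å, is shorter than that bond at the transition state of the trifluoromethyl member, 2.28 Å. The other new bond reaches the neighbouring alkyne carbon, and there O7-C9 at the transition state of the trifluoromethyl member, 2.20 Å, is shorter than that bond at the transition state of the methoxy member, 2.32 Å. How evenly do the two new bonds come along? Within one structure, O7-C9 and C4-C5 are about equally far along at the transition state of the trifluoromethyl member. Along the path, the transition state is early in both members. Where does the step end? It ends at the ring product, and the reaction energy in electronic energy between the separate, relaxed molecules of the two sides at ωB97M-V/def2-TZVP//B3LYP-D3(BJ)/def2-SVP in the gas phase for the trifluoromethyl member, -88.8 kcal/mol, and that for the methoxy member, -87.9 kcal/mol, are about the same.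

The charges remain. On the partner side of the new bonds, the two members are about the same in the charge on C4 and the charge on O7, all at the transition state. The alkyne carbons are the next place to look. At the carbon that carries the varied group, the charge on C5 at the transition state of the trifluoromethyl member, -0.15 e, is more negative than that at the transition state of the methoxy member, 0.11 e. At the carbon that carries the hydrogen, the charge on C9 at the transition state of the trifluoromethyl member, -0.11 e, is more positive than that at the transition state of the methoxy member, -0.28 e. Does the charge on C9 go along with the barrier in this pair?

In this pair the lower barrier in electronic energy above the separated molecules at ωB97M-V/def2-TZVP//B3LYP-D3(BJ)/def2-SVP in the gas phase goes with the less negative charge on C9 at the transition state.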